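I begin with what the forecaster could see. It saw the two drawn structures, the bonds that change, and what was asked. It saw no number of the calculation.

I read the structures myself. The reactant is `[n:6]1[o:2][cH:4][cH:7][c:9]1[CH3:5]`, a ring of five atoms with a methyl group, C5, on C9. The product is the open chain `[N:6](=[C:9]=[CH:7][CH:4]=[O:2])[CH3:5]`. Three bonds matter. C5-N6 forms. C5-C9 breaks. N6-O2 breaks, so the ring is open in the product. The methyl carbon sits on nitrogen there, and O2 belongs to a terminal carbonyl group on C4.

Now the forecast. The forecaster reasoned that N6-O2 is the weakest bond of the ring and the place where the ring should give way. It reasoned that cleaving this bond alone would leave nitrogen short of electrons, and that the methyl group would relieve this by bridging C9 and N6. The forecaster argued that such a shift of an alkyl group in a neutral molecule should be costly, since the migrating carbon would sit between a partly broken and a partly formed bond. It expected the opening of the ring to add a cost of its own. From this a high barrier was expected. For the geometry, the forecaster thought that N6-O2 should be stretched beyond a normal single bond, because its scission was thought to push the whole change. It pictured the methyl carbon about equally shared between C9 and N6, with C5-C9 expected to be clearly lengthened. With both changes advanced and the cumulene not yet built, the forecaster judged that the transition state would be central.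

I turn to the calculation, geometry before energy. In the reactant the calculation gives C5-C9 at 1.49 Å in the reactant as the data set optimised it and N6-O2 at 1.37 Å. The saddle point shows 1.93 Å for C5-N6 and 1.61 Å for C5-C9 and 2.72 Å for N6-O2 at the transition state. The methyl carbon thus sits closer to C9 than in the forecaster's picture of about equal sharing. I want bond orders next, and I fix their meaning: bond orders are Wiberg bond orders in the IAO basis and charges are IAO charges, at B3LYP-D3(BJ)/def2-SVP on the data set's geometries. On how far each has come: N6-O2 stands at 89% of its change in bond order at the transition state, and C5-C9 stands at 31% of its change in bond order. For the forming bond, C5-N6 stands at 33% of its change in bond order. On the average, the three forming and breaking bonds have made 51% of their change in bond order on average.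

Now I need energies. The convention: barriers are counted from the reactant as the data set optimised it; unless something else is named they are given in electronic energy, in the gas phase, at ωB97X-D3/def2-TZVP. The energies at ωB97X-D3/def2-TZVP are those of the data set of Grambow, Pattanaik and Green; the set checked that the motion of the imaginary mode fits the bonds that change and reports no path followed down from the saddle point; bond orders, charges and any energy named at B3LYP-D3(BJ)/def2-SVP are ours, on the data set's geometries. The calculation gives a 61.9 kcal/mol barrier in electronic energy at ωB97X-D3/def2-TZVP in the gas phase (above the reactant as the data set optimised it). For the balance between the two sides it gives a reaction energy of 6.5 kcal/mol in electronic energy at ωB97X-D3/def2-TZVP in the gas phase (between the two sides as the data set optimised them). For the way back it gives a reverse barrier of 55.4 kcal/mol in electronic energy at ωB97X-D3/def2-TZVP in the gas phase (above the product as the data set optimised it).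

I go through the guesses one at a time. On the height: the blind forecast of 62.0 kcal/mol for the barrier in electronic energy at ωB97X-D3/def2-TZVP in the gas phase (above the reactant as the data set optimised it) came out 0.1 kcal/mol too high, which counts as a hit. On the breaking bond to the methyl group: the blind forecast of 1.95 Å for C5-C9 at the transition state came out 0.34 Å too long. On the ring bond: the forecast of 2.00 Å for N6-O2 came out 0.72 Å too short. On the look of the saddle point: the blind forecast that the transition state would be central holds: this is a central transition state.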